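`C[Se@:5](=[O:8])[C:9](C)(C)[CH2:1]CC(F)(F)F>>C[Se:5][OH:8].C[C:9](C)=[CH:1]CC(F)(F)F`

`C[Se@:5](=[O:8])[C:9](C)(C)[CH2:1]CC1CC1>>C[Se:5][OH:8].C[C:9](C)=[CH:1]CC1CC1`

As drawn, from left to right, either reaction is a selenoxide syn elimination.

The single change between the two structures is the group at the end of the carbon chain: the trifluoromethyl member ends in a trifluoromethyl group, the cyclopropyl member in a cyclopropyl ring of three carbons. Everything else is drawn alike. In both members a selenium atom, Se5, carries a methyl group, the oxygen O8 and the carbon C9. C9 bears two methyl groups and the methylene carbon C1, and C1 holds the hydrogen H1. In the same step H1-O8 forms, H1-C1 breaks and C9-Se5 breaks, so H1 passes from carbon to oxygen and selenium leaves the chain. C1-C9 rises to a double bond, and Se5-O8 drops to a single bond. The changed group is bonded to the unlabelled methylene carbon that links it to C1, so it stands on no atom that gains or loses a bond, one carbon away from C1. Two products come away. One is the same small selenium compound in both reactions, with Se5 holding its methyl group and a hydroxyl group made of O8 and the former H1. The other is an alkene: C9 keeps its two methyl groups, C1 keeps its other hydrogen, and the unlabelled methylene still carries the changed group.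

Each structure is the one optimised at B3LYP-D3(BJ)/def2-SVP, whatever the level of its energy; the numbers compared are electronic energies in the gas phase; at 1.0 kcal/mol or less a gap counts as too close to call; both members' barriers are counted from the reactant at its lowest located minimum. At B3LYP-D3(BJ)/def2-SVP one finds a barrier of 17.3 kcal/mol for the trifluoromethyl member and of 15.8 kcal/mol for the cyclopropyl member; the gap is 1.5 kcal/mol, and the lower barrier is the cyclopropyl member's. At ωB97M-V/def2-TZVP the barrier is 25.1 kcal/mol for the trifluoromethyl member and 24.4 kcal/mol for the cyclopropyl member: 0.7 kcal/mol apart, and so too close to call. The change from B3LYP-D3(BJ)/def2-SVP to ωB97M-V/def2-TZVP moves the trifluoromethyl member's barrier by +7.8 kcal/mol and the cyclopropyl member's by +8.6 kcal/mol; taken as the cyclopropyl member's barrier less the trifluoromethyl member's, the gap is -1.5 kcal/mol at B3LYP-D3(BJ)/def2-SVP and -0.7 kcal/mol at ωB97M-V/def2-TZVP, a move of 0.8 kcal/mol. Taking the counted pairs of the class together, 76 pairs of 74 reactions, the sizes of the moves have these medians: 7.8 kcal/mol for a barrier, 0.9 kcal/mol for a gap; for eight of ten gaps the move is 1.8 kcal/mol or less; of the 50 pairs whose gap is called at B3LYP-D3(BJ)/def2-SVP, the order at ωB97M-V/def2-TZVP is the same in 39, the reverse in none and too close to call in 11; this pair is among those counted. For a further pair of this class, take the gap at B3LYP-D3(BJ)/def2-SVP as the estimate of the gap at ωB97M-V/def2-TZVP, usually to within 1.8 kcal/mol; the barriers themselves move at least twice as far: 7.8 kcal/mol in the median against 0.9 kcal/mol; these numbers leave aside how near either level comes to the truth. This pair's gap moves by 0.8 kcal/mol, within the allowance of 1.8 kcal/mol; the order of the two is called at B3LYP-D3(BJ)/def2-SVP and too close to call at ωB97M-V/def2-TZVP.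

How often such an estimate holds was counted on some computed cases of the class; for further cases it may hold less often.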